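`O=C[C:6]#[N+:3][S-:9].CC(C)C(=O)[CH:2]=[CH2:5]`

Student: Which bonds change when these two molecules join into a ring, and what does the calculation show along the way?

Tutor: Start with the bonds that have to be made, C6-C2 and S9-C5, in the reaction `O=C[C:6]#[N+:3][S-:9].CC(C)C(=O)[CH:2]=[CH2:5]>>CC(C)C(=O)[C@H:2]1[C:6](C=O)=[N:3][S:9][CH2:5]1`. Take the left side one molecule at a time. In `O=C[C:6]#[N+:3][S-:9]` the carbon C6 carries the aldehyde group and is drawn with a triple bond to N3. N3 bears a formal positive charge and is bound to S9, which bears a formal negative charge. In `CC(C)C(=O)[CH:2]=[CH2:5]` the carbons C2 and C5 share a double bond. C2 carries the ketone carbonyl with its isopropyl group, and C5 is the methylene end.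

Now read the right side. The product `CC(C)C(=O)[C@@H:2]1[CH2:5][S:9][N:3]=[C:6]1C=O` holds a five-membered ring. Going round it from C2, you meet C6, N3, S9 and C5. The aldehyde group stays on C6 and the ketone group stays on C2. C6-N3, triple on the left, is drawn double on the right, and C2-C5 drops to a single bond. Every atom of the two molecules on the left stands in the molecule on the right.

The step drawn here, read from left to right, is a 1,3-dipolar cycloaddition of a nitrile sulfide to an alkene.

Two conventions come in here. The level is B3LYP-D3(BJ)/def2-SVP in the gas phase and the energies are given in electronic energy, unless something else is named; a barrier is counted from the complex of the two partners. By bond order is meant the Wiberg bond order in the IAO basis, by charge the IAO charge.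

Now walk along the path from the reactant end, with your eye on C6, C2, S9 and C5. At a point on the way to the transition state, how long are C6-C2 and S9-C5, and where does the energy stand? 25% into the stretch of the path in which the bonds change, the electronic energy at B3LYP-D3(BJ)/def2-SVP in the gas phase stands at 5.9 kcal/mol above the complex of the two partners; C6-C2 is 2.47 Å long (bond order 0.13), S9-C5 is 2.83 Å long (0.16).

Where does the transition state lie? The transition state comes at 35% of the stretch of the path in which the bonds change. Judged by how far the bond changes have come, the transition state is early.

How high does the energy stand at that transition state? The calculation gives a barrier in electronic energy above the complex of the two partners at B3LYP-D3(BJ)/def2-SVP in the gas phase that comes to 6.5 kcal/mol. Beside it stands a barrier in electronic energy above the complex of the two partners at ωB97M-V/def2-TZVP//B3LYP-D3(BJ)/def2-SVP in the gas phase that comes to 9.1 kcal/mol.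

Along the path the bonds change in one stage.

Beyond the transition state, how long are C6-C2 and S9-C5, and where does the energy stand? 77% into the stretch of the path in which the bonds change, the electronic energy at B3LYP-D3(BJ)/def2-SVP in the gas phase stands at 14.2 kcal/mol below the complex of the two partners; C6-C2 is 1.74 Å long (bond order 0.80), S9-C5 is 2.40 Å long (0.74).

At 77% of that stretch the path is not yet at its end: the energy there lies 27.9 kcal/mol above the minimum at the product end of the path. For the step as a whole, the result is a reaction energy in electronic energy between the minima at the two ends of the path at B3LYP-D3(BJ)/def2-SVP in the gas phase that comes to -42.1 kcal/mol. For steps of this kind the more reliable ωB97M-V/def2-TZVP puts the reaction energy about 10 kcal/mol lower than B3LYP-D3(BJ)/def2-SVP does, which would make it about -52 kcal/mol for this step.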